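`O=[c:5]1[o:3][n:8][c:7](-[c:2]2ccc(Oc3ccccc3)nc2)[o:1]1`

The question is which groups stand at the reacting atoms of this step, what the molecules on its two sides are, and which bonds differ between them.

C7 carries a pyridine ring through the ring carbon C2, and C5 carries a carbonyl oxygen outside its ring, in the step drawn as `O=[c:5]1[o:3][n:8][c:7](-[c:2]2ccc(Oc3ccccc3)nc2)[o:1]1>>O=[C:5]=[O:3].c1ccc(Oc2cc[c:2]([N:8]=[C:7]=[O:1])cn2)cc1`. The step drawn here, read from left to right, is a loss of carbon dioxide from a dioxazolone to an isocyanate (the Lossen type).

The reactant is a dioxazolone, a five-membered ring that runs C5, O3, N8, C7, O1 and closes back on C5. C7 has three partners, C2, N8 and O1, and is doubly bonded to N8. N8 has two partners, C7 and O3, and bears no hydrogen. C2 has two ring neighbours in the pyridine, each bearing a hydrogen. The pyridine also has a phenoxy group on the carbon para to C2, and that carbon stands next to the ring nitrogen.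

The product side holds two molecules. One is carbon dioxide, whose carbon is C5 and whose oxygens are O3 and the former carbonyl oxygen. The other is an isocyanate, in which the chain N8, C7, O1 stands on the pyridine at C2.

The new bond is C2-N8. Three drawn bonds are gone: C2-C7, N8-O3 and C5-O1. C2 passes from C7 to N8. C7-O1 rises to a double bond, and O3-C5 rises to a double bond.

By reaction energy is meant the difference between the separate, relaxed molecules of the two sides; one set of geometries, optimised at B3LYP-D3(BJ)/def2-SVP, serves both levels; the energies are electronic, in the gas phase. For this step the calculation gives a reaction energy of -40.1 kcal/mol at B3LYP-D3(BJ)/def2-SVP and of -36.6 kcal/mol at ωB97M-V/def2-TZVP: the reaction energy shifts by +3.5 kcal/mol. For this class (256 counted steps), shifts run from +2.8 kcal/mol to +3.5 kcal/mol in eight cases of ten, with a median of +3.1 kcal/mol; this step is among those counted and lies at the upper end of that span. For a further step in this class, add 3.1 kcal/mol to the value at B3LYP-D3(BJ)/def2-SVP, and the result estimates that step's reaction energy at ωB97M-V/def2-TZVP; 0.4 kcal/mol is the margin (how far that span reaches from its median); that margin is on the change of level alone. On this step: -40.1 kcal/mol plus 3.1 kcal/mol gives -37.0 kcal/mol; at ωB97M-V/def2-TZVP the calculation gives -36.6 kcal/mol; the two values lie 0.4 kcal/mol apart, inside the margin.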